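`O=[C:6]=[CH:2]Br.FC(F)(F)[CH:1]=[O:3]`

Read from the drawings, the two reactions share one partner, `[O:3]=[CH:1]C(F)(F)F`, whose carbonyl carbon C1 carries the trifluoromethyl group and whose carbonyl oxygen is O3. The other partner is a ketene, and the one change lies there: its outer carbon, C2, carries a hydrogen and a bromine in `O=[C:6]=[CH:2]Br`, and a hydrogen and a fluorine in `O=[C:6]=[CH:2]F`. The central ketene carbon is C6. The bromo member is written `O=[C:6]=[CH:2]Br.FC(F)(F)[CH:1]=[O:3]>>O=[C:6]1[C@@H:2](Br)[C@H:1](C(F)(F)F)[O:3]1`, and the fluoro member `O=[C:6]=[CH:2]F.FC(F)(F)[CH:1]=[O:3]>>O=[C:6]1[C@@H:2](F)[C@H:1](C(F)(F)F)[O:3]1`. In each, C2-C1 forms and C6-O3 forms, while C2-C6 drops to a single bond and C1-O3 drops to a single bond. The products, `O=C1O[C@@H](C(F)(F)F)[C@@H]1Br` and `O=C1O[C@@H](C(F)(F)F)[C@@H]1F`, each contain a four-membered ring of three carbons and one oxygen.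

The varied halogen therefore sits directly on an atom that gains a bond, C2, and one atom away from C6, which gains the other. C1 and O3 belong to the unchanged partner. Two questions open from this. How high is the barrier with each halogen, and what differs between the two transition states?

Unless something else is named, an energy here is an electronic energy at ωB97M-V/def2-TZVP on geometries from B3LYP-D3(BJ)/def2-SVP in the gas phase, and a barrier is counted from the separated molecules. For this exchange of halogen, from the fluoro member to the bromo member the barrier in electronic energy above the separated molecules at ωB97M-V/def2-TZVP//B3LYP-D3(BJ)/def2-SVP in the gas phase goes up by 5.7 kcal/mol, from 11.1 kcal/mol to 16.8 kcal/mol.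

Now the saddle points themselves. Charges are IAO charges and bond orders are Wiberg bond orders in the IAO basis, at B3LYP-D3(BJ)/def2-SVP. In both cases, the transition state is early in both members. The halogen stands on C2, and the bond to ask about at the outset is the new one at that atom, C2-C1. At this carbon, the charge on C2 at the transition state of the bromo member, -0.36 e, is more negative than that at the transition state of the fluoro member, -0.02 e. The other new bond, C6-O3, comes next, and both of its atoms carry a charge worth reading. At its carbon end, the charge on C6 at the transition state of the bromo member, 0.49 e, is more positive than that at the transition state of the fluoro member, 0.44 e. At its oxygen end, the charge on O3 at the transition state of the bromo member, -0.45 e, is more negative than that at the transition state of the fluoro member, -0.40 e.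

How evenly do the bond changes run in each saddle point? On this question, the synchronicity at the transition state of the fluoro member, 0.92, is larger than that at the transition state of the bromo member, 0.79. Of the remaining features of the saddle points, the two members are about the same in the mean share of their change in bond order that the two forming bonds have made and the charge on C1, all at the transition state.

Where does the step end? Each product holds the same ring and carries its halogen on C2. For these closed rings, the reaction energy in electronic energy between the separate, relaxed molecules of the two sides at ωB97M-V/def2-TZVP//B3LYP-D3(BJ)/def2-SVP in the gas phase for the fluoro member, -49.3 kcal/mol, is lower than that for the bromo member, -40.9 kcal/mol. For the method that supplied the geometries, the barrier in electronic energy above the separated molecules at B3LYP-D3(BJ)/def2-SVP in the gas phase for the bromo member, 13.3 kcal/mol, is higher than that for the fluoro member, 7.3 kcal/mol.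

Does the charge on C6 at the transition state go along with the barrier here?

In this pair the lower barrier in electronic energy above the separated molecules at ωB97M-V/def2-TZVP//B3LYP-D3(BJ)/def2-SVP in the gas phase goes with the less positive charge on C6 at the transition state.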